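`COC(=O)[C:2](C#N)=[N+:4]=[N-:6].C[CH:9]=[CH2:3]`

The bonds change in a ring of five atoms at the saddle point: C2, N4 and N6 of the diazo compound, C9 and C3 of the alkene. The whole step is `COC(=O)[C:2](C#N)=[N+:4]=[N-:6].C[CH:9]=[CH2:3]>>COC(=O)[C@@:2]1(C#N)[N:4]=[N:6][C@H:9](C)[CH2:3]1`.

What does each molecule bring? In `COC(=O)[C:2](C#N)=[N+:4]=[N-:6]` the carbon C2 bears a methyl ester group and a cyano group and is joined to N4, which carries the formal positive charge; the terminal N6 carries the negative one. In `C[CH:9]=[CH2:3]` the methylene end is C3, and C9 bears the methyl group.

Which bonds are made? C2-C3 forms and N6-C9 forms. In the drawn product `COC(=O)[C@@:2]1(C#N)[N:4]=[N:6][C@H:9](C)[CH2:3]1` C2-N4 drops to a single bond and C3-C9 drops to a single bond as well. The methyl group of C9 stands beside nitrogen, and the methylene C3 stands beside the doubly substituted C2.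

Where were the structures found? The saddle point, in which the ester carbonyl group is s-cis to the C2-N4 bond, and the minima on both sides of it were optimised at B3LYP-D3(BJ)/def2-SVP in the gas phase. Every other level named below is a single point on those structures.

How high is the barrier, and how does its value differ from one level to another? One convention comes ahead of any energy: barriers are counted from the separated molecules; unless something else is named they are given in electronic energy, in the gas phase, at B3LYP-D3(BJ)/def2-SVP.

What does the geometry's own level say? For the climb, the computed value is a barrier in electronic energy above the separated molecules at B3LYP-D3(BJ)/def2-SVP in the gas phase that comes to 15.8 kcal/mol. For the step as a whole there is a reaction energy in electronic energy between the separate, relaxed molecules of the two sides at B3LYP-D3(BJ)/def2-SVP in the gas phase that comes to -26.0 kcal/mol.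

What remains when the dispersion term is left out? The single points yield a barrier in electronic energy above the separated molecules at B3LYP/def2-SVP//B3LYP-D3(BJ)/def2-SVP in the gas phase that comes to 23.5 kcal/mol, and beside it stands a reaction energy in electronic energy between the separate, relaxed molecules of the two sides at B3LYP/def2-SVP//B3LYP-D3(BJ)/def2-SVP in the gas phase that comes to -19.0 kcal/mol. As for the term itself, at B3LYP-D3(BJ)/def2-SVP, in electronic energy, the D3(BJ) dispersion term lowers the barrier, counted from the separated molecules, by 7.7 kcal/mol.

What does the third level give, with its dispersion term in place? Here the calculation finds a barrier in electronic energy above the separated molecules at PBE0-D3(BJ)/def2-TZVP//B3LYP-D3(BJ)/def2-SVP in the gas phase that comes to 17.0 kcal/mol, and for the ring closure a reaction energy in electronic energy between the separate, relaxed molecules of the two sides at PBE0-D3(BJ)/def2-TZVP//B3LYP-D3(BJ)/def2-SVP in the gas phase that comes to -31.2 kcal/mol. As for the shift, set against B3LYP-D3(BJ)/def2-SVP, PBE0-D3(BJ)/def2-TZVP//B3LYP-D3(BJ)/def2-SVP raises the barrier, counted from the separated molecules, by 1.2 kcal/mol, both in electronic energy in the gas phase.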